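Two bonds have to be made in `[CH2:9]=[N+:5]=[N-:6].C/[N:8]=[CH:1]/CC(F)F>>C[N:8]1[N:6]=[N:5][CH2:9][C@H:1]1CC(F)F`: C9-C1 and N6-N8. Every atom of both molecules ends up in the one product. The step drawn here, read from left to right, is a 1,3-dipolar cycloaddition of a diazo compound to an imine.

One molecule, `[CH2:9]=[N+:5]=[N-:6]`, is diazomethane, a chain of three heavy atoms: C9, N5 and N6. C9 carries two hydrogens and a double bond to N5. N5 bears the formal positive charge, N6 at the end of the chain bears the formal negative charge, and the two nitrogens are joined by a double bond as drawn. The other molecule, `C/[N:8]=[CH:1]/CC(F)F`, is an imine, and its double bond joins C1 and N8. N8 carries a methyl group. C1 carries one hydrogen and a two-carbon chain, in which a methylene group stands between C1 and the carbon that bears the two fluorines.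

The pairing runs carbon to carbon and nitrogen to nitrogen: C9 bonds to C1, and N6 bonds to N8. C9-N5 drops to a single bond, and C1-N8 drops to a single bond. N5-N6 is drawn as a double bond on both sides of the arrow.

The product, `C[N:8]1[N:6]=[N:5][CH2:9][C@H:1]1CC(F)F`, holds a new ring of five atoms with three nitrogens in a row, and the formal charges are gone. C1 now bears four different groups, its hydrogen, its chain, N8 and C9, and is drawn as a stereocentre. N8 keeps its methyl group.

Counted from the separated molecules: electronic energies, gas phase, geometries from B3LYP-D3(BJ)/def2-SVP throughout. Between B3LYP-D3(BJ)/def2-SVP and B3LYP-D3(BJ)/def2-TZVP this step's barrier moves by +3.5 kcal/mol: from 13.3 kcal/mol to 16.8 kcal/mol. The class's own record, 54 steps computed alike: a median move of +3.3 kcal/mol, eight of ten from +2.3 kcal/mol to +4.9 kcal/mol: this step lies inside that span. What to allow for on a next step of this class computed alike: 1.6 kcal/mol around the barrier at B3LYP-D3(BJ)/def2-SVP with the class's median added, as in eight of ten or more of these steps. This step's own sum, 16.6 kcal/mol, misses its barrier at B3LYP-D3(BJ)/def2-TZVP by 0.2 kcal/mol: within the allowance; taken as it is, the barrier at B3LYP-D3(BJ)/def2-SVP misses that at B3LYP-D3(BJ)/def2-TZVP by 3.5 kcal/mol; this step is one of the 54 steps counted.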